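`C/[CH:9]=[CH:4]/[O:5][CH2:3][CH:2]=[CH2:1]>>C[C@@H:9]([CH2:1][CH:2]=[CH2:3])[CH:4]=[O:5]`

`CO/[CH:9]=[CH:4]/[O:5][CH2:3][CH:2]=[CH2:1]>>CO[C@@H:9]([CH2:1][CH:2]=[CH2:3])[CH:4]=[O:5]`

The pair shown is made of two reactions of a single class: from left to right as drawn, a Claisen-type [3,3]-sigmatropic rearrangement of an allyl vinyl or allyl aryl ether, sulfide or amine each time.

The two structures differ in one group: a methyl group in the methyl member, a methoxy group, joined through its oxygen, in the methoxy member. On the left-hand side of each reaction stands an ether in which O5 links the allyl chain C3, C2, C1 to the vinyl carbons C4 and C9. On the right-hand side stands an aldehyde with C4 as its carbonyl carbon and the allyl chain attached to C9 through C1. In both reactions C9-C1 forms and O5-C3 breaks. C4-O5 rises to a double bond, as does C3-C2. C9-C4 drops to a single bond, as does C2-C1. On both sides the changed group stands directly on C9, an atom whose bonds change.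

Structures are not part of the comparison: reactants and products are those optimised at B3LYP-D3(BJ)/def2-SVP for both levels; neither the kind of energy nor the medium changes: each number is an electronic reaction energy in the gas phase; both reaction energies are defined alike: the difference between the reactant and the product, each at its lowest located minimum, with the left-hand side subtracted; which member has the lower, that is the more negative, reaction energy is said only for differences above 1.0 kcal/mol.

The methyl member's reaction energy at B3LYP-D3(BJ)/def2-SVP amounts to -16.5 kcal/mol, the methoxy member's to -17.6 kcal/mol, so that the methoxy member lies 1.1 kcal/mol lower.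

The methyl member has a reaction energy of -17.7 kcal/mol at ωB97M-V/def2-TZVP, the methoxy member one of -19.6 kcal/mol; the two differ by 1.9 kcal/mol, with the methoxy member the lower.

The methoxy member's reaction energy less the methyl member's equals the energy of an exchange on paper, in which the methoxy member's reaction runs forwards and the methyl member's backwards.

Between B3LYP-D3(BJ)/def2-SVP and ωB97M-V/def2-TZVP the shifts in reaction energy are -1.2 kcal/mol for the methyl member, -2.0 kcal/mol for the methoxy member; the difference reads -1.1 kcal/mol at B3LYP-D3(BJ)/def2-SVP and -1.9 kcal/mol at ωB97M-V/def2-TZVP and so changes by 0.8 kcal/mol.

The count for this class covers 1,459 pairs built from 1,490 reactions: by size, reaction energies shift by 1.1 kcal/mol in the median and differences change by 0.7 kcal/mol; eight in ten differences change by no more than 1.5 kcal/mol; ranking is possible at B3LYP-D3(BJ)/def2-SVP for 1,071 pairs: at ωB97M-V/def2-TZVP the ranking comes out the same in 929, opposite in 1, too close to call in 141; this pair is part of that count.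

For a pair of the class that was not counted, the difference at B3LYP-D3(BJ)/def2-SVP serves as the estimate at ωB97M-V/def2-TZVP, to within 1.5 kcal/mol eight times out of ten; the lower member stays the lower in 929 of 1,071 pairs that can be ranked; single reaction energies are shifted more, but less than twice as much: 1.1 kcal/mol against 0.7 kcal/mol in the median; the counts compare one setting with the other and give no verdict on either level.

The rule, applied to this pair, misses by 0.8 kcal/mol, within the 1.5 kcal/mol allowed; the methoxy member stays the lower member, at B3LYP-D3(BJ)/def2-SVP and at ωB97M-V/def2-TZVP.

How often such an estimate holds was counted on some computed cases of the class; for further cases it may hold less often.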